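`Cl[C:4]#[N+:2][O-:9].CC/[CH:7]=[CH:1]\C`

Two bonds to make: C4-C1 forms and O9-C7 forms. Nothing is drawn as breaking outright. In the same step C4-N2 drops to a double bond and C1-C7 drops to a single bond. The whole reaction, for later reference: `Cl[C:4]#[N+:2][O-:9].CC/[CH:7]=[CH:1]\C>>CC[C@@H:7]1[O:9][N:2]=[C:4](Cl)[C@@H:1]1C`.

Partner one is `Cl[C:4]#[N+:2][O-:9]`, an unbranched chain of four heavy atoms: chlorine, C4, N2, O9. It carries no hydrogen. C4 has the chlorine as its one substituent and a triple bond to N2. N2 has a formal plus charge and O9 a formal minus charge, so the molecule as a whole is neutral.

Partner two is `CC/[CH:7]=[CH:1]\C`, an open-chain hydrocarbon of five carbons with one double bond, between C1 and C7. C1 bears a methyl group and one hydrogen. C7 bears an ethyl group and one hydrogen. The methyl and ethyl groups stand cis across the double bond. There are no formal charges and no heteroatoms here.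

The reacting atoms C4, N2, O9, C7 and C1 make up a ring of five atoms at the transition state.

The product is `CC[C@@H:7]1[O:9][N:2]=[C:4](Cl)[C@@H:1]1C`. Its ring has five atoms, running O9, N2, C4, C1, C7 and back to O9, and the one double bond of the ring lies between N2 and C4. The formal charges are gone. The chlorine stays on C4, which is now a ring carbon with N2 and C1 as neighbours. The methyl group stays on C1, between C4 and C7. The ethyl group stays on C7, the ring carbon attached to O9. C1 and C7 each keep their hydrogen, and both are drawn as stereocentres.

43 reactions that we have computed ourselves make up a card of this reaction's class: each, as drawn, a 1,3-dipolar cycloaddition of a nitrile oxide to an alkene, each with a path that joins its two ends; all of them pair a nitrile oxide with a (Z)-1,2-disubstituted alkene, and vary in the group on the nitrile oxide's carbon and in the (Z) group across the double bond from the methyl group. The level is ωB97M-V/def2-TZVP//B3LYP-D3(BJ)/def2-SVP in the gas phase, the energies are electronic, and a barrier counts from the separated molecules. The card's barriers have a median of 10.3 kcal/mol; eight of ten lie between 7.0 kcal/mol and 14.9 kcal/mol. The card's test on itself: each member is left out in turn and given the median of the others; the mean absolute error is 2.7 kcal/mol, and 37% of the estimates lie within two kcal/mol. Made without this reaction, the estimate is 10.3 kcal/mol. Computed for this reaction itself, the barrier is 8.8 kcal/mol. Among the card's barriers this one lies inside the span that holds eight of ten. At 1.5 kcal/mol too high, the estimate's miss is smaller than the card's mean error of 2.7 kcal/mol. At the saddle point, C4-C1 measures 2.18 Å to 2.34 Å in eight of ten of the card's reactions, 2.24 Å by the card's estimate and 2.31 Å in the calculation; O9-C7 measures 2.32 Å to 2.65 Å in eight of ten of the card's reactions, 2.47 Å by the card's estimate and 2.51 Å in the calculation. Judged by how far the bond changes have come, the transition state is early.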